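Notes to self on a hydrogen shift. What the forecaster could see: the two drawn structures, the list of bonds that change, and what was asked. What it could not see: any number of the calculation.

The reaction is `[H]/N=[CH:3]\[C:6](C)=[CH:7]\N>>C[C:6](=[C:3]=N)[CH2:7]N`. Reading the drawing: in the reactant H3 sits on the imine carbon C3, C3 is bonded to C6, which bears the methyl group, and C6 is doubly bonded to C7, which bears the amino group. Between reactant and product C3-H3 breaks and C7-H3 forms. In the product C7 is a saturated carbon, and C3 has a double bond on each side, one to nitrogen and one to C6. At the saddle point the reacting atoms C3, C6, C7 and H3 form a ring of four atoms.

Now the forecast. The forecaster pictured H3 bridging C3 and C7 in a four-centred arrangement. It reasoned that the hydrogen in such a geometry could bond well to neither carbon. The amino group was expected to give no real help, since the forecaster mistakenly thought C7 was made electron-rich by its nitrogen, which in an enamine enriches the far carbon, here C6. For these reasons the forecaster expected a very high barrier. The forecaster also reasoned that the reactant would draw stability from the conjugation of its imine and enamine parts. It thought the product would give that up and that its cumulated double bonds would cost energy. The product should therefore lie well above the reactant, and the forecaster concluded that the transition state would be late. It expected C3-H3 to be considerably stretched there, and it expected C7-H3 to be fairly short.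

Bond orders (Wiberg, IAO basis) and IAO charges are ours, at B3LYP-D3(BJ)/def2-SVP on the geometries of the RGD1 data set. The saddle point and the energies are that set's own: electronic energies at B3LYP-D3/TZVP in the gas phase, each side as the set optimised it. The set assigned the saddle point to this reaction with a trained classifier, and it reports no path followed from it at a DFT level.

Geometry comes before energy in these notes. For the forming bond the optimised saddle point has a C7-H3 distance of 1.52 Å at the transition state. The forecast of 1.40 Å for C7-H3 was 0.12 Å too short, which counts as a hit. The breaking bond shows a C3-H3 distance of 1.44 Å. For that one: the forecast of 1.48 Å for C3-H3 was 0.04 Å too long, which counts as a hit.

The bond orders say how much each bond has changed. On the forming bond: C7-H3 has made 44% of its change in bond order. On the breaking bond: C3-H3 has made 53% of its change in bond order. Averaged, the two forming and breaking bonds have made 48% of their change in bond order on average. The carbon skeleton shows a C6-C3 bond order of 1.52 and a C6-C7 bond order of 1.15. As to where the saddle point lies, the blind forecast that the transition state would be late does not hold: the saddle point is central.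

Energies close the notes. Between the two sides the calculation finds a 16.9 kcal/mol reaction energy. For the back reaction there is a reverse barrier above the product that comes to 51.5 kcal/mol. In the forward direction the climb comes out as a barrier of 68.4 kcal/mol above the reactant. The blind forecast of 68.0 kcal/mol for the barrier was 0.4 kcal/mol too low, which counts as a hit.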